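What sits on the reacting atoms of `COC(=O)[C:5]1=[CH:6]C[CH:9]=[CH:7]1.COC(=O)C[CH:3]=[O:2]>>COC(=O)C[C@H:3]1[C@@H:9]2C[C@@H:6]([C:5](C(=O)OC)=[CH:7]2)[O:2]1`? In the five-membered ring, C5 carries an ester group and is bonded to C6 and C7. C6 and C9 are the two ends of the conjugated pair of double bonds, and a methylene links them. In the aldehyde, C3 bears a methylene that leads on to a second ester group, and O2 is its carbonyl oxygen.

Which bonds must change? C9-C3 forms, and C6-O2 forms. At the transition state the reacting atoms form a ring of six atoms, and the path is endo.

The step drawn here, read from left to right, is a hetero-Diels-Alder reaction of a diene with a heterodienophile.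

What would one expect from these structures? The forecaster reasoned that the carbonyl group would be a poor partner with no Lewis acid present. It reasoned that the ester on C5 would make the diene electron-poor and that this would give no help against an equally electron-poor carbonyl. For the whole step, the forecaster reasoned that the carbonyl pi bond given up would be strong and that the new bridging carbon-oxygen bond would be weak. The forecaster judged that the step should release less energy than an all-carbon counterpart while still being exothermic.

How tall is the climb? Unless something else is named, an energy here is an electronic energy at ωB97M-V/def2-TZVP on geometries from B3LYP-D3(BJ)/def2-SVP in the gas phase and a barrier is counted from the separated molecules. The calculation finds a barrier of 17.5 kcal/mol above the separated molecules, in electronic energy at ωB97M-V/def2-TZVP//B3LYP-D3(BJ)/def2-SVP in the gas phase. The blind forecast of 28.0 kcal/mol for the barrier in electronic energy above the separated molecules at ωB97M-V/def2-TZVP//B3LYP-D3(BJ)/def2-SVP in the gas phase was 10.5 kcal/mol too high.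

What happens to that figure as the kind of energy changes? Zero-point energy is the first correction, and it brings a barrier of 20.2 kcal/mol above the separated molecules, in electronic energy with zero-point energy at ωB97M-V/def2-TZVP//B3LYP-D3(BJ)/def2-SVP in the gas phase. Enthalpy gives a barrier of 19.1 kcal/mol above the separated molecules, in enthalpy at ωB97M-V/def2-TZVP//B3LYP-D3(BJ)/def2-SVP in the gas phase. Free energy comes next, with a barrier of 35.3 kcal/mol above the separated molecules, in free energy (harmonic, 1 atm) at ωB97M-V/def2-TZVP//B3LYP-D3(BJ)/def2-SVP in the gas phase.

The treatment of low modes after Grimme places each vibration's entropy between that of a harmonic oscillator and that of a free rotor, and the softer the vibration, the closer to the rotor, while zero-point energy and enthalpy stay harmonic. That treatment yields a barrier of 35.5 kcal/mol above the separated molecules, in free energy (low modes after Grimme, 1 atm) at ωB97M-V/def2-TZVP//B3LYP-D3(BJ)/def2-SVP in the gas phase.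

What do other levels give on the same structures? On the geometries optimised at B3LYP-D3(BJ)/def2-SVP, the saddle point's and those of the minima on both sides, the barrier in electronic energy above the separated molecules in the gas phase comes to 12.1 kcal/mol at B3LYP-D3(BJ)/def2-SVP, 11.5 kcal/mol at B3LYP-D3(BJ)/6-31G(d), 13.4 kcal/mol at M06-2X/6-31G(d), 15.0 kcal/mol at PBE0-D3(BJ)/def2-TZVP and 17.5 kcal/mol at ωB97M-V/def2-TZVP.

Last comes the surrounding medium. Going from the gas phase to a conductor-like polarizable continuum model of toluene at B3LYP-D3(BJ)/def2-SVP, in electronic energy, raises the barrier, counted from the separated molecules, by 1.2 kcal/mol. Then, going from the gas phase to a conductor-like polarizable continuum model of acetonitrile at B3LYP-D3(BJ)/def2-SVP, in electronic energy, raises the barrier, counted from the separated molecules, by 2.0 kcal/mol.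

Where does the step lead? The path ends on a reaction energy that comes to -5.4 kcal/mol between the minima at the two ends of the path, in electronic energy at ωB97M-V/def2-TZVP//B3LYP-D3(BJ)/def2-SVP in the gas phase. The step closes with a reaction energy that comes to -14.6 kcal/mol between the separate, relaxed molecules of the two sides, in electronic energy at ωB97M-V/def2-TZVP//B3LYP-D3(BJ)/def2-SVP in the gas phase. The blind forecast of -13.0 kcal/mol for the reaction energy in electronic energy between the separate, relaxed molecules of the two sides at ωB97M-V/def2-TZVP//B3LYP-D3(BJ)/def2-SVP in the gas phase was 1.6 kcal/mol too high, which counts as a hit.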